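Let us begin with what stands on the board: `N#CC[C:1]#[N+:3][CH-:2][C:5]1=[C:10]([CH3:8])CCCC1>>N#CC/[CH:1]=[N:3]/[CH:2]=[C:5]1/CCCC[C:10]1=[CH2:8]`. On the left, N3 carries the positive charge and has C1 and C2 as its neighbours. C1 bears a methylene group with a cyano group on it, and C2 bears the negative charge and one hydrogen. C2 is attached to C5, and C5 is double-bonded to C10 in a carbon ring. The ring has six carbons. C10 carries a methyl group, whose carbon is C8, and H8 is one of the hydrogens on C8.

On the right, the former H8 is bonded to C1 and C8 is a methylene end on C10. The H8-C1 bond forms and the H8-C8 bond breaks. C8-C10 rises to a double bond, C5-C2 rises to a double bond, C10-C5 drops to a single bond, and C1-N3 drops from a triple to a double bond.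

The step drawn here, read from left to right, is a [1,6] shift of hydrogen from a methyl group, cis to the dipole on the far carbon of the vinyl group, to the nitrile carbon of a C-vinyl nitrile ylide, giving a 2-azatriene.

How high is the saddle point for this passage of H8 from C8 to C1? What is the energy of the product against the reactant? And how far do these numbers differ from level to level? The saddle point and the minima on both sides come from an optimisation at B3LYP-D3(BJ)/def2-SVP, and each further level is a single point on those structures. The setting, unless another is named: electronic energy, B3LYP-D3(BJ)/def2-SVP, the gas phase, with a barrier measured from the reactant at its lowest located minimum.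

At the level of the geometry, the calculation arrives at a barrier that comes to 15.8 kcal/mol above the reactant at its lowest located minimum, in electronic energy at B3LYP-D3(BJ)/def2-SVP in the gas phase. Across the whole step we then have a reaction energy of -18.2 kcal/mol between the reactant and the product, each at its lowest located minimum, in electronic energy at B3LYP-D3(BJ)/def2-SVP in the gas phase.

Now the single points, one functional after another. The first of them brings a barrier that comes to 18.2 kcal/mol above the reactant at its lowest located minimum, in electronic energy at B3LYP/6-31G(d)//B3LYP-D3(BJ)/def2-SVP in the gas phase. The two minima then give a reaction energy of -20.2 kcal/mol between the reactant and the product, each at its lowest located minimum, in electronic energy at B3LYP/6-31G(d)//B3LYP-D3(BJ)/def2-SVP in the gas phase. How far does the barrier stand from our starting value? Going from B3LYP-D3(BJ)/def2-SVP to B3LYP/6-31G(d)//B3LYP-D3(BJ)/def2-SVP, in electronic energy in the gas phase, raises the barrier, counted from the reactant at its lowest located minimum, by 2.4 kcal/mol.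

The second single point keeps that basis set and changes the functional. Here the saddle point comes out with a barrier that comes to 18.6 kcal/mol above the reactant at its lowest located minimum, in electronic energy at M06-2X/6-31G(d)//B3LYP-D3(BJ)/def2-SVP in the gas phase. For the whole step we write down a reaction energy of -21.3 kcal/mol between the reactant and the product, each at its lowest located minimum, in electronic energy at M06-2X/6-31G(d)//B3LYP-D3(BJ)/def2-SVP in the gas phase. And the shift? Going from B3LYP-D3(BJ)/def2-SVP to M06-2X/6-31G(d)//B3LYP-D3(BJ)/def2-SVP, in electronic energy in the gas phase, raises the barrier, counted from the reactant at its lowest located minimum, by 2.8 kcal/mol.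

The third single point changes both functional and basis set. On the board goes a barrier that comes to 15.7 kcal/mol above the reactant at its lowest located minimum, in electronic energy at PBE0-D3(BJ)/def2-TZVP//B3LYP-D3(BJ)/def2-SVP in the gas phase. Beside it we put a reaction energy of -18.9 kcal/mol between the reactant and the product, each at its lowest located minimum, in electronic energy at PBE0-D3(BJ)/def2-TZVP//B3LYP-D3(BJ)/def2-SVP in the gas phase. What is the shift this time? Going from B3LYP-D3(BJ)/def2-SVP to PBE0-D3(BJ)/def2-TZVP//B3LYP-D3(BJ)/def2-SVP, in electronic energy in the gas phase, moves the barrier, counted from the reactant at its lowest located minimum, by 0.1 kcal/mol: the two values count as about the same.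

One level remains, again with its own functional and basis set. It offers a barrier that comes to 17.7 kcal/mol above the reactant at its lowest located minimum, in electronic energy at ωB97X-D/6-311+G(d,p)//B3LYP-D3(BJ)/def2-SVP in the gas phase. Its value for the whole step is a reaction energy of -21.5 kcal/mol between the reactant and the product, each at its lowest located minimum, in electronic energy at ωB97X-D/6-311+G(d,p)//B3LYP-D3(BJ)/def2-SVP in the gas phase. We close the row with the shift: going from B3LYP-D3(BJ)/def2-SVP to ωB97X-D/6-311+G(d,p)//B3LYP-D3(BJ)/def2-SVP, in electronic energy in the gas phase, raises the barrier, counted from the reactant at its lowest located minimum, by 1.9 kcal/mol.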